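Next to the amide in `Cc1c[c:4]([NH:5][C:6](=[O:1])[c:3]2ccc(NC3=C(Cl)C(=O)c4ccccc4C3=O)c[cH:2]2)no1` sit the groups that matter here. The carbonyl carbon C6 holds O1 and carries a benzene ring through C3, while N5 carries H5 and a five-membered ring through C4. That ring has its oxygen and nitrogen side by side, with the ring nitrogen bonded to C4, and a methyl group on the carbon next to the ring oxygen.

What happens here is a turn around the carbon-nitrogen bond in an N-aryl amide.

At the far end of the benzene ring, an amino link leads to a quinone ring fused to another benzene ring, with a chlorine on the quinone ring.

OrbMol v2 (a neural network potential) gave geometries and energies.

The drawing leaves several things open. Which groups trade places around O1? How far does the C6-N5 link stretch on the way? Does N5 keep its three neighbours in one plane? Do the rings on either side of the amide stay put, or do they join in? What does the turn cost in energy?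

C4 and H5 trade places: C4 is on the side of O1 before the turn, H5 after the turn. At the transition state C4 and H5 straddle the carbonyl plane and lean toward O1. The dihedral angle O1-C6-N5-H5 goes from about 175° through 66° in the transition state to about 10°. The torsion O1-C6-N5-C4 is about -5° before the turn, -61° at the saddle and about -160° after the turn. C6-N5 passes from 1.37 Å through 1.45 Å in the transition structure to 1.38 Å. C6-O1 passes from 1.21 Å through 1.20 Å at the transition state to 1.21 Å. The angle sum at N5 moves from 360° through about 335° in the transition structure to 359°. The group joined through C4-N5 turns as well. The group joined through C6-C3 turns as well. At the saddle point the twist about C6-C3 (zero when flat) comes to about 0°; it is about 20° before the turn and about 40° after the turn.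

OrbMol v2 aims to copy ωB97M-V in def2-TZVPD.

Now for the energies along this same path.

Gas-phase electronic energy is meant, measured from the starting minimum.

The amide makes a climb of 14.0 kcal/mol to the saddle point.

The path started from one initial conformer.

The end lies 3.2 kcal/mol above the start. The amide then faces a return barrier of 10.8 kcal/mol.

Only one of the two ways over the top was computed.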